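Let us read this one straight off the drawing. You start from `C[C:8](=[C:6]=O)[CH2:4]N`. C8 carries a methyl group, holds a double bond to C6, and C6 in turn is doubly bonded to oxygen. On the other side of C8 sits C4, a carbon with an amino group and the hydrogen H4. The product is `C[CH:8]1[C:6](=O)[CH:4]1N`, where C8, C6 and C4 make up a three-membered ring, with the carbonyl oxygen still on C6, the amino group still on C4 and the methyl group still on C8.

What has to happen to the bonds? C4-C6 forms, and that closes the ring. C4-H4 breaks and C8-H4 forms, so the hydrogen moves from one ring carbon to its neighbour. C8-C6 drops to a single bond. The atoms C8, C6, C4 and H4 are the ones that take part, and at the transition state the reacting atoms form a ring of four atoms.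

That leaves you with three questions. Does the ring closure run alongside the hydrogen shift, or do they come in sequence? Where on the path does the transition state lie? And how high is it?

Two conventions, and then we walk. For everything about bonding, the bond orders are of Wiberg's kind, in the IAO basis. For everything about energy, the level is B3LYP-D3(BJ)/def2-SVP in the gas phase and the energies are given in electronic energy, unless something else is named; a barrier is counted from the minimum at the reactant end of the path.

Now pick a point in the middle of the path and look at two things: the distance between C4 and C6, and where H4 still sits. In the computed path, 51% into the stretch of the path in which the bonds change, the electronic energy at B3LYP-D3(BJ)/def2-SVP in the gas phase stands at 60.0 kcal/mol above the minimum at the reactant end of the path; C8-H4 is 2.00 Å long (bond order 0.04), C4-C6 is 1.67 Å long (0.64), C4-H4 is 1.11 Å long (0.89).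

So which change comes first? As for the sequence, along the path C4-C6 changes before C4-H4. You can pin that to places on the path: C4-C6 is half changed at 38% of the stretch of the path in which the bonds change, while C4-H4 is half changed at 81% of that stretch.

Where is the top? According to the calculation, the transition state comes at 76% of that stretch. How high is it? The path's own top amounts to a barrier of 67.0 kcal/mol in electronic energy above the minimum at the reactant end of the path at B3LYP-D3(BJ)/def2-SVP in the gas phase. A second energy on the same geometries yields a barrier of 67.2 kcal/mol in electronic energy above the minimum at the reactant end of the path at ωB97M-V/def2-TZVP//B3LYP-D3(BJ)/def2-SVP in the gas phase.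

What remains is the product side of the top. Keep your eye on H4 again and ask which carbon now holds it, and check the length of the ring bond beside it. Close to the end, 98% into the stretch of the path in which the bonds change, the electronic energy at B3LYP-D3(BJ)/def2-SVP in the gas phase stands at 49.1 kcal/mol above the minimum at the reactant end of the path; C8-H4 is 1.12 Å long (bond order 0.82), C4-C6 is 1.49 Å long (0.96), C4-H4 is 1.68 Å long (0.10).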